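Which groups sit on the reacting atoms of the reaction as drawn, `C[C:2](=[O:9])[CH2:1][B:4](c1ccncc1)c1ccncc1>>C[C:2]([O:9][B:4](c1ccncc1)c1ccncc1)=[CH2:1]`?

B4 carries two pyridyl rings, each joined through the ring carbon opposite the ring nitrogen, and its third bond runs to C1. C1 is a methylene carbon with two hydrogens, and it links B4 to C2. C2 is the carbonyl carbon of a ketone: it bears a methyl group, and O9 is doubly bonded to it. O9 carries nothing else. The reactant is a methyl ketone with a dipyridylboryl group on its alpha carbon, and neither side of the drawn reaction holds a formal charge.

As drawn, from left to right, this step is a 1,3-shift of boron from carbon to oxygen in an alpha-boryl ketone.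

Which bonds change between these atoms? The B4-C1 bond breaks and the B4-O9 bond forms. C1-C2 rises to a double bond, and C2-O9 drops to a single bond.

What is new in the product? C1 now stands as a terminal methylene group, doubly bonded to C2; O9 now bridges C2 and B4; and B4 bears oxygen as its third neighbour, beside the two pyridyl rings.

What stays as drawn? The methyl group on C2 and the two hydrogens on C1 keep their places, both pyridyl rings are untouched, and the ring nitrogens take part in none of the bond changes. Boron has three neighbours on both sides of the reaction.

On geometries from B3LYP-D3(BJ)/def2-SVP throughout: electronic energies in the gas phase, with barriers from the reactant at its lowest located minimum. Between B3LYP-D3(BJ)/def2-SVP and B3LYP-D3(BJ)/def2-TZVP this step's barrier moves by +1.7 kcal/mol: from 8.8 kcal/mol to 10.5 kcal/mol. Of its class 41 steps are computed alike: for them that move has a median of +1.4 kcal/mol, and eight of ten lie between +0.7 kcal/mol and +1.7 kcal/mol: this step lies at the upper edge of that span. Add the class's median to a barrier at B3LYP-D3(BJ)/def2-SVP: in eight of ten or more of these steps the sum lay within 0.7 kcal/mol of the barrier at B3LYP-D3(BJ)/def2-TZVP; on a next step of the class allow for as much. This step's own sum, 10.2 kcal/mol, misses its barrier at B3LYP-D3(BJ)/def2-TZVP by 0.3 kcal/mol: within the allowance; with nothing added the two barriers lie 1.7 kcal/mol apart; this step is one of the 41 steps counted.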